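Question: what barrier does the double hydrogen transfer from `C=N[NH:9][NH2:7]` to `N=[C:2]=[NH:5]` have at each level of theory on hand, and how far do the numbers differ from level to level?

Answer: at the saddle point the reacting atoms form a ring of six, namely C2, H9, N9, N7, H7 and N5. The structures show how that ring is made up. In `C=N[NH:9][NH2:7]`, N9 carries H9 and is joined to N7, which carries H7 and a second hydrogen. C2 is the central carbon of `N=[C:2]=[NH:5]` and has two double bonds, one to N5 and one to the other nitrogen. H9 passes from N9 to C2, and H7 passes from N7 to N5. So C2-H9 forms, N5-H7 forms, H9-N9 breaks and H7-N7 breaks. N9-N7 rises to a double bond, and N5-C2 drops to a single bond. The methylene end of `C=NNN` and its double bond to nitrogen stay as drawn. The products are `[H]/N=N\N=C` and `[H]/N=C\N`.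

The saddle point and the minima on both sides were optimised at B3LYP-D3(BJ)/def2-SVP in the gas phase, and every other level here is a single point on those geometries. Three questions are open. How high is the barrier at each level? What is the reaction energy at each? And how large is each shift against the geometry's own level?

Barriers are counted from the separated molecules; unless something else is named they are given in electronic energy, in the gas phase, at B3LYP-D3(BJ)/def2-SVP. For the geometry's own level, the calculation finds a barrier in electronic energy above the separated molecules at B3LYP-D3(BJ)/def2-SVP in the gas phase that comes to 45.0 kcal/mol. The next single point keeps the basis set and leaves out the dispersion term. It yields a barrier in electronic energy above the separated molecules at B3LYP/def2-SVP//B3LYP-D3(BJ)/def2-SVP in the gas phase that comes to 49.4 kcal/mol. Two further levels come next, and they share a basis set. The first of them yields a barrier in electronic energy above the separated molecules at M06-2X/def2-TZVP//B3LYP-D3(BJ)/def2-SVP in the gas phase that comes to 59.4 kcal/mol. The second arrives at a barrier in electronic energy above the separated molecules at ωB97M-V/def2-TZVP//B3LYP-D3(BJ)/def2-SVP in the gas phase that comes to 58.9 kcal/mol.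

Now the reaction energies, taken in the same order of levels. The geometry's own level has a 3.7 kcal/mol reaction energy in electronic energy between the separate, relaxed molecules of the two sides at B3LYP-D3(BJ)/def2-SVP in the gas phase. Next in the sequence stands a 3.3 kcal/mol reaction energy in electronic energy between the separate, relaxed molecules of the two sides at B3LYP/def2-SVP//B3LYP-D3(BJ)/def2-SVP in the gas phase. The third entry is a 2.7 kcal/mol reaction energy in electronic energy between the separate, relaxed molecules of the two sides at M06-2X/def2-TZVP//B3LYP-D3(BJ)/def2-SVP in the gas phase. The fourth entry is a 0.3 kcal/mol reaction energy in electronic energy between the separate, relaxed molecules of the two sides at ωB97M-V/def2-TZVP//B3LYP-D3(BJ)/def2-SVP in the gas phase.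

That leaves the shifts, beginning with the dispersion term. At B3LYP-D3(BJ)/def2-SVP, in electronic energy, the D3(BJ) dispersion term lowers the barrier, counted from the separated molecules, by 4.3 kcal/mol. The two levels with the shared basis set are then set against the geometry's own level. Going from B3LYP-D3(BJ)/def2-SVP to M06-2X/def2-TZVP//B3LYP-D3(BJ)/def2-SVP, in electronic energy in the gas phase, raises the barrier, counted from the separated molecules, by 14.4 kcal/mol. Finally, going from B3LYP-D3(BJ)/def2-SVP to ωB97M-V/def2-TZVP//B3LYP-D3(BJ)/def2-SVP, in electronic energy in the gas phase, raises the barrier, counted from the separated molecules, by 13.8 kcal/mol.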